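Take the structures as drawn: `c1(Nn2c([CH:9]=[O:10])ccc2)ccncc1.[CH:1](/C)=[CH:2]\[N:5]1CCC[C@H]1C([OH:8])=O>>[N+:5]1(=[CH:2]\[C@@H:1]([C@H:9](c2cccn2Nc2ccncc2)[OH:10])C)/CCC[C@H]1C(=O)[O-:8]`. C9 is the aldehyde carbon, and it sits on a pyrrole ring next to the ring nitrogen. That ring nitrogen carries an amino nitrogen joined to a pyridine ring. C1 bears a methyl group and is doubly bonded to C2, and C2 sits on N5, the ring nitrogen of the proline unit. H8 sits on O8 of the carboxylic acid, on the carbon next to N5. Which bonds change? C9-C1 forms, O10-H8 forms and H8-O8 breaks. C2-C1 falls to a single bond, N5-C2 becomes a double bond and O10-C9 falls to a single bond. In the product N5 bears a positive charge and O8 a negative one.

As drawn, the step is an addition of a proline enamine to an aldehyde.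

How high should the saddle point stand? The forecaster reasoned that in the gas phase the contact of the acid with the carbonyl oxygen and dispersion between the partners would offset much of the intrinsic barrier. The forecaster expected no strong electrophile in this aldehyde because the pyrrole ring would donate into the carbonyl group. It thought the pyridine ring would offset this only slightly. The forecaster assumed that the methyl group on C1 would add a small cost. The forecaster concluded that the saddle point should lie above the separated molecules.

And the energy of the whole step? The forecaster reasoned that trading two pi bonds for a carbon-carbon sigma bond would pay. It expected costs from the lost conjugation of the aldehyde and from charge separation in the gas phase. It thought that the close iminium and carboxylate groups and a contact of the new hydroxyl group with the carboxylate would recover much of that cost. The forecaster concluded that the reaction energy should be negative.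

For everything that comes next, the scale is gas-phase electronic energy, from the separated molecules, unless said otherwise. The origin of both energies and geometries is OrbMol v2, which is a neural network potential.

So how high is it? The saddle point stands at a barrier of 7.8 kcal/mol in electronic energy above the separate molecules. The blind guess of 6.0 kcal/mol for the barrier in electronic energy above the separate molecules was 1.8 kcal/mol too low. One starting conformer lies behind the barrier.

Now leave bare electronic energy for free energy. In the treatment of low modes after Grimme, each vibration's entropy lies between that of a harmonic oscillator and that of a free rotor, the softer the vibration the closer to the rotor, while zero-point energy and enthalpy stay harmonic. With that treatment the saddle point has a barrier of 23.5 kcal/mol in free energy (1 atm, 298 K, low modes treated after Grimme) above the separate molecules. Set beside the first number, the barrier measured from the separate molecules climbs by 15.7 kcal/mol when free energy replaces electronic energy.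

What if you change the zero of the count? You can take the two partners bound to each other as the zero. That choice gives a barrier of 19.5 kcal/mol in electronic energy above the partners' complex. The electronic barrier is 11.7 kcal/mol higher from the complex of both partners than from the separated molecules. In free energy the same choice gives a barrier of 20.6 kcal/mol in free energy above the complex of the two partners.

Where does the step lead? The step has a reaction energy that comes to -8.9 kcal/mol in electronic energy between the isolated, relaxed molecules of both sides. The blind guess of -5.0 kcal/mol for the reaction energy in electronic energy between the separated, relaxed molecules of both sides came out 3.9 kcal/mol too high. It also has a reaction energy that comes to 2.8 kcal/mol in electronic energy between the two end minima (from the complex, not from the isolated molecules). The potential aims to copy ωB97M-V with def2-TZVPD. To match DFT on like steps, the energy of the saddle point was lowered by three tenths of a kcal/mol. Zero-point energy is missing from the electronic energies, while a hydrogen moves in this step.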